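`COC(OC)[C:4](=[O:3])[CH2:9][B:5](C)C`

B5-O3 and B5-C9 are the bonds to be made and broken in `COC(OC)[C:4](=[O:3])[CH2:9][B:5](C)C>>COC(OC)[C:4]([O:3][B:5](C)C)=[CH2:9]`.

The step drawn here, read from left to right, is a 1,3-shift of boron from carbon to oxygen in an alpha-boryl ketone.

The reactant, `COC(OC)[C:4](=[O:3])[CH2:9][B:5](C)C`, is a ketone. C4 carries O3 by a double bond, and its two remaining neighbours are C9 and a carbon that bears two methoxy groups and one hydrogen. C9 is a methylene carbon: it has two hydrogens and is bonded to C4 and to B5. B5 carries two methyl groups as well, so boron in the reactant has three carbons around it, and O3 is bonded to C4 alone.

The product, `[CH2:9]=[C:4]([O:3][B:5](C)C)C(OC)OC`, is an isomer of the reactant, with the same seven carbons, three oxygens and one boron in a new arrangement. B5 now sits on O3 and still has its two methyl groups, so boron has one oxygen and two carbons around it. O3 links C4 to B5. C9 is now a terminal methylene carbon, attached to C4 by a double bond.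

Read from left to right, the new bond B5-O3 forms and B5-C9 breaks. C9-C4 rises to a double bond. C4-O3 drops to a single bond. One bond forms, one breaks, and two change their order.

Now the groups at the reacting atoms. Boron takes its two methyl groups with it. C9 bears hydrogens alone, on both sides of the arrow. C4 bears the dimethoxymethyl group, which stays on C4 from left to right, with both of its methoxy groups in place. The oxygens of those methoxy groups are bonded to boron on neither side. Neither structure carries a formal charge.

The atoms whose bonds change are therefore B5, O3, C4 and C9, and everything else stands unchanged from one end to the other. How far have the changing bonds come at the saddle point?

How far a bond has come means the share that it has made of its change in Wiberg bond order between the path's two ends; energies are electronic, at B3LYP-D3(BJ)/def2-SVP, in the gas phase, counted from the minimum at the reactant end of the path. This step's barrier is 11.2 kcal/mol and its reaction energy -20.8 kcal/mol. At the saddle point B5-O3 measures 1.58 Å (bond order 0.70) and B5-C9 measures 1.88 Å (bond order 0.56). There the two forming and breaking bonds have come 50% of their way on the mean; in its class, 59 steps computed alike, the median is 52% and eight of ten lie between 49% and 54%: this step lies at the lower edge of that span, within a point of its end. Cut in two at their median reaction energy, -13.4 kcal/mol, these steps stand so: the more downhill half has its saddle points at a median of 51%, the other half at 52%: within a point of each other: in this class the two halves do not part; this step is of the more downhill half. Three classes computed alike, in the order of their median reaction energies, each with that median and with the median of how far the bonds have come at its saddle points: 127 steps of the kind a 1,2-shift of hydrogen in a singlet carbene: -55.2 kcal/mol, 48%; this step's own class, 59 steps: -13.4 kcal/mol, 52%; 47 steps of the kind a [3,3]-sigmatropic shift of an allylic azide (Winstein rearrangement): +3.7 kcal/mol, 53%. Of every 100 steps of this step's class 51 have the bond in B5-O3's place further along at the saddle point, 0 the one in B5-C9's place, and in 49 the two are level or no call can be made; in this step B5-O3 is the further along. In this step's class the bonds have come within 3 points of the class's median in eight of ten or more of the steps: so much to allow for on a next step of the class.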